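In `CCC(=O)[N-:3][N+:7](C)=[CH2:2].N#CC[C:5]#[CH:1]>>CCC(=O)[N:3]1[N:7](C)[CH2:2][CH:1]=[C:5]1CC#N`, a propanoyl group sits on N3, which carries the formal negative charge, and a methyl group sits on the neighbouring N7, which carries the formal positive charge and is double-bonded to the methylene end C2. In the alkyne `[CH:1]#[C:5]CC#N`, C1 bears a hydrogen and C5 bears a cyanomethyl group. The step drawn here, read from left to right, is a 1,3-dipolar cycloaddition of an azomethine imine to an alkyne. The chain N3, N7, C2 meets the alkyne through its two end atoms. C2-C1 forms between the methylene end and the hydrogen-bearing alkyne carbon. N3-C5 forms between the acylated nitrogen and the alkyne carbon that bears the cyanomethyl group. C2-N7 drops to a single bond. C1-C5, a triple bond in the alkyne, is a double bond in the product. The product `CCC(=O)[N:3]1[C:5](CC#N)=[CH:1][CH2:2][N:7]1C` has a new five-membered ring of N3, N7, C2, C1 and C5 and no formal charges: N3 bears the propanoyl group, N7 the methyl group, C2 two hydrogens, C1 one hydrogen and C5 the cyanomethyl group. Geometries from B3LYP-D3(BJ)/def2-SVP; on them electronic energies in the gas phase, barriers from the separated molecules. This step's barrier is 15.9 kcal/mol at B3LYP/def2-SVP and 6.2 kcal/mol at B3LYP-D3(BJ)/def2-SVP: it moves by -9.7 kcal/mol. The moves of 392 steps computed alike in its class have the median -8.6 kcal/mol; eight of ten of those steps lie between -10.1 kcal/mol and -7.3 kcal/mol: this step lies inside that span. For a next step computed alike expect the barrier at B3LYP-D3(BJ)/def2-SVP within 1.5 kcal/mol of its barrier at B3LYP/def2-SVP plus the class's median: for eight of ten or more of the counted steps the allowance was enough. Left as they are, this step's two barriers are 9.7 kcal/mol apart; counting the median in, the sum is 7.3 kcal/mol, the distance 1.1 kcal/mol: within the allowance. This step is itself among the 392 steps counted.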